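Groups at the reacting atoms, straight off the drawing: `O=c1o[cH:7][cH:8][cH:6][cH:9]1.c1coc([CH:4]=[CH2:5])n1>>O=C1O[C@H:7]2[CH:8]=[CH:6][C@@H:9]1[C@H:4](c1ncco1)[CH2:5]2`. As drawn, from left to right, this step is a Diels-Alder reaction of a 2-pyrone with an alkene. The pyrone is a six-membered ring: C7 is bonded to the ring oxygen, C9 to the ring carbonyl carbon, and C8 and C6 link those two ends, with one hydrogen on each of the four. As drawn, C8-C7 and C9-C6 are the double bonds of the diene, and C6-C8 is the single bond between them. The alkene partner is a vinyl group on an oxazole ring: C4 bears one hydrogen and is bonded to the oxazole carbon between the ring nitrogen and the ring oxygen, while C5 is the methylene end. Two bonds form, C9-C4 and C7-C5. C8-C7 drops to a single bond, C9-C6 drops to a single bond, C4-C5 drops to a single bond, and C6-C8 rises to a double bond. New in the product is a six-membered carbon ring, bridged across C7 and C9 by the carbonyl carbon and the ring oxygen; C7, C9 and C4 are now stereocentres as drawn. Electronic energies in the gas phase, barriers from the separated molecules; both levels on geometries from B3LYP-D3(BJ)/def2-SVP. Between B3LYP-D3(BJ)/def2-SVP and ωB97M-V/def2-TZVP this step's barrier moves by +5.0 kcal/mol: from 12.6 kcal/mol to 17.6 kcal/mol. The 180 steps of its class computed alike show +4.7 kcal/mol in the median for that change, eight of ten between +3.9 kcal/mol and +6.2 kcal/mol: this step lies inside that span. For a next step of this class computed alike, add the class's median to its barrier at B3LYP-D3(BJ)/def2-SVP and allow 1.5 kcal/mol either way for the barrier at ωB97M-V/def2-TZVP: in the class itself that held for eight of ten or more of the steps. This step's own barriers, 12.6 kcal/mol at B3LYP-D3(BJ)/def2-SVP and 17.6 kcal/mol at ωB97M-V/def2-TZVP, differ by 5.0 kcal/mol; once the median is added the distance is 0.3 kcal/mol (the sum: 17.3 kcal/mol): within the allowance. None of the 180 steps counted is this step.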